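The forecaster could see the drawn structures, the bonds that change and what was being asked; it could see no number of the calculation. The reaction as drawn is `CC(C)(O[C@:1](Oc1ccccc1)([NH2+:9][C@@H]1C=C[C@@H](C1)NCCCNCC1CC1)[O-:4])C.[nH:5]1cccc[c:2]1=[O:6]>>c1c(cccc1)O[C@:1]([OH:4])([NH:9][C@@H]1C=C[C@H](NCCCNCC2CC2)C1)OC(C)(C)C.[OH:6][c:2]1[n:5]cccc1`. The change drawn is a proton relay by way of 2-pyridone which converts a zwitterionic tetrahedral adduct into the neutral one.

In the substrate, C1 carries a tert-butoxy group, a phenoxy group, O4 and N9. O4 bears a negative formal charge. N9 bears a positive formal charge and carries H9. In the pyridone, H5 sits on N5, and O6 is double-bonded to C2. In the products, the former H5 sits on O4, the former H9 sits on O6, and both formal charges are gone. O4-H5 and H9-O6 form, while N9-H9 and N5-H5 break.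

The forecaster reasoned that separated charges on neighbouring groups around C1 would be highly unfavourable. It reasoned that O4 would be a very strong base and that N9 would be unusually acidic. The forecaster concluded that the step should be strongly downhill. It expected such a charge-quenching transfer to have a low barrier. The forecaster also assumed that the partners would be tightly bound in the reactant, so that the heavy atoms would need little reorganisation.

The forecaster thought that O4 would be the strongest driving force, so H5 should move well off N5 toward O4. The N5-H5 bond should therefore be clearly stretched. The pyridone would become anion-like, and that should pull H9 from N9. The forecaster expected N9-H9 to be stretched only modestly, because H9 should move more slowly and its contact with O6 should be short in the reactant.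

Now the calculation. A neural network potential named OrbMol v2 yielded both geometries and energies. Gas-phase electronic energy is meant, counted from the minimum at the start of the path; at the reactant end the molecules form a single complex.

The first question is the height of the step. The computation yields a 4.7 kcal/mol barrier. The blind forecast of 3.0 kcal/mol for the barrier ended up 1.7 kcal/mol too low. The step as a whole has a reaction energy that comes to -2.1 kcal/mol between the path's two minima, the products lying together as one complex. At this level and between these minima, the step is less downhill than the forecaster expected. The start is one located arrangement of the partners, in one conformer, which need not be the lowest.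

Now the two new bonds to hydrogen. The product has O4-H5 at 0.99 Å at the product end of the path and H9-O6 measuring 1.00 Å at the product end of the path. At the transition state, H9-O6 at the transition state, 1.48 Å, is longer than O4-H5, 1.16 Å.

Bond orders are of Wiberg's kind, taken from GFN2-xTB. The transition state shows O4-H5 with a bond order of 0.49 in the transition structure and H9-O6 with a bond order of 0.20. The same structure has N9-H9 with a bond order of 0.69 and N5-H5 with a bond order of 0.37. Between heavy atoms it has C1-O4 with a bond order of 1.13 and O6-C2 with a bond order of 1.37.

The next bond is N9-H9, which breaks at the nitrogen of the substrate. The reactant has N9-H9 at 1.05 Å at the reactant end, and the optimised saddle point has N9-H9 at 1.10 Å at the saddle point. The guess of 1.12 Å for N9-H9 ended up 0.02 Å too long.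

The pyridone side remains, where N5-H5 breaks. The reactant has an N5-H5 distance of 1.05 Å at the reactant end of the path, and the saddle point has N5-H5 at 1.34 Å in the transition structure. The guess of 1.25 Å for N5-H5 proved 0.09 Å too short. The potential was built to copy ωB97M-V with def2-TZVPD. The energy of the saddle point was lowered by three tenths of a kcal/mol, to agree with DFT on related steps. Electronic energies hold no zero-point energy, while a hydrogen moves in this step. Not drawn is a hydrogen bond at the transition state, from a hydrogen on nitrogen of the substrate to O6.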